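How high is the barrier of the step `Cl[C:6](=[CH2:9])[CH:7]=[O:5].CC(C)O[CH:4]=[C:2](C)C>>CC(C)O[C@@H:4]1[O:5][CH:7]=[C:6](Cl)[CH2:9][C:2]1(C)C` at each of six levels of theory, and how far do those levels differ from one another?

At the saddle point the bonds change in a ring of six reacting atoms: C9, C6, C7, O5, C4 and C2. The atoms C9, C6, C7 and O5 come from `[CH2:9]=[C:6](Cl)[CH:7]=[O:5]`, where C6 carries the chlorine and C7 carries the oxygen O5. The atoms C4 and C2 come from `C[C:2](C)=[CH:4]OC(C)C`, where C4 carries the isopropoxy oxygen and C2 carries two methyl groups. Two bonds form, C9-C2 and O5-C4. C9-C6 drops to a single bond, C7-O5 drops to a single bond, C2-C4 drops to a single bond, and C6-C7 rises to a double bond. As drawn, from left to right, this step is a hetero-Diels-Alder reaction of a heterodiene with an alkene. The transition state is exo, with isopropoxy as the reference group.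

The saddle point and the minima on both sides were optimised at B3LYP-D3(BJ)/def2-SVP, and every other level is a single point on those geometries. Two questions are open. How far does each other level stand from the level of the geometry? And what barrier and what reaction energy does each level give? What follows is electronic energy at B3LYP-D3(BJ)/def2-SVP in the gas phase, with each barrier counted from the separated molecules, wherever nothing else is named.

The shifts come first, one level at a time. With B3LYP-D3(BJ)/def2-SVP as the reference, M06-2X/6-31G(d)//B3LYP-D3(BJ)/def2-SVP gives a barrier, counted from the separated molecules, that is 3.6 kcal/mol higher, in electronic energy in the gas phase. The next three levels carry one functional name and differ in basis set. With B3LYP-D3(BJ)/def2-SVP as the reference, ωB97X-D/def2-SVP//B3LYP-D3(BJ)/def2-SVP gives a barrier, counted from the separated molecules, that is 3.8 kcal/mol higher, in electronic energy in the gas phase. For the second of these three, with B3LYP-D3(BJ)/def2-SVP as the reference, ωB97X-D/def2-TZVP//B3LYP-D3(BJ)/def2-SVP gives a barrier, counted from the separated molecules, that is 7.7 kcal/mol higher, in electronic energy in the gas phase. For the third, with B3LYP-D3(BJ)/def2-SVP as the reference, ωB97X-D/6-311+G(d,p)//B3LYP-D3(BJ)/def2-SVP gives a barrier, counted from the separated molecules, that is 5.3 kcal/mol higher, in electronic energy in the gas phase. The remaining level has a functional name of its own: with B3LYP-D3(BJ)/def2-SVP as the reference, ωB97M-V/def2-TZVP//B3LYP-D3(BJ)/def2-SVP gives a barrier, counted from the separated molecules, that is 7.3 kcal/mol higher, in electronic energy in the gas phase.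

Now the barriers themselves, in the same order, beginning at the level of the geometry. On the way to the saddle point, the two molecules face a barrier that comes to 7.0 kcal/mol in electronic energy above the separated molecules at B3LYP-D3(BJ)/def2-SVP in the gas phase. Next stands a barrier that comes to 10.6 kcal/mol in electronic energy above the separated molecules at M06-2X/6-31G(d)//B3LYP-D3(BJ)/def2-SVP in the gas phase. The three levels with a shared functional name open with a barrier that comes to 10.8 kcal/mol in electronic energy above the separated molecules at ωB97X-D/def2-SVP//B3LYP-D3(BJ)/def2-SVP in the gas phase. The second of them returns a barrier that comes to 14.7 kcal/mol in electronic energy above the separated molecules at ωB97X-D/def2-TZVP//B3LYP-D3(BJ)/def2-SVP in the gas phase. The third returns a barrier that comes to 12.3 kcal/mol in electronic energy above the separated molecules at ωB97X-D/6-311+G(d,p)//B3LYP-D3(BJ)/def2-SVP in the gas phase. The calculation closes this series with a barrier that comes to 14.3 kcal/mol in electronic energy above the separated molecules at ωB97M-V/def2-TZVP//B3LYP-D3(BJ)/def2-SVP in the gas phase.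

The other end of the path is the drawn product `CC(C)O[C@@H:4]1[O:5][CH:7]=[C:6](Cl)[CH2:9][C:2]1(C)C`. It holds a six-membered ring of C2, C4, O5, C7, C6 and C9, with the chlorine on C6 and the isopropoxy group on C4. Its formation from the two starting molecules is the second question, taken in the same order of levels. The level of the geometry gives a reaction energy of -36.3 kcal/mol in electronic energy between the separate, relaxed molecules of the two sides at B3LYP-D3(BJ)/def2-SVP in the gas phase. Next stands a reaction energy of -43.7 kcal/mol in electronic energy between the separate, relaxed molecules of the two sides at M06-2X/6-31G(d)//B3LYP-D3(BJ)/def2-SVP in the gas phase. The shared functional name then opens with a reaction energy of -42.0 kcal/mol in electronic energy between the separate, relaxed molecules of the two sides at ωB97X-D/def2-SVP//B3LYP-D3(BJ)/def2-SVP in the gas phase. Its second basis set brings a reaction energy of -35.3 kcal/mol in electronic energy between the separate, relaxed molecules of the two sides at ωB97X-D/def2-TZVP//B3LYP-D3(BJ)/def2-SVP in the gas phase. Its third brings a reaction energy of -36.9 kcal/mol in electronic energy between the separate, relaxed molecules of the two sides at ωB97X-D/6-311+G(d,p)//B3LYP-D3(BJ)/def2-SVP in the gas phase. The series ends with a reaction energy of -37.9 kcal/mol in electronic energy between the separate, relaxed molecules of the two sides at ωB97M-V/def2-TZVP//B3LYP-D3(BJ)/def2-SVP in the gas phase.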